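At the reactant end of the path stands `C[O:3]/[CH:1]=N\[C:5](N)=[CH:9]\C`, an open chain. The methoxy oxygen O3 is bonded to C1, C1 is doubly bonded to a nitrogen, and that nitrogen is singly bonded to C5. C5 carries an amino group and is doubly bonded to C9, which bears a methyl group. The product is `C[O:3][CH:9](C)[C:5]1(N)N=[CH:1]1`. Here C5, the nitrogen and C1 make up a three-membered ring, and the methoxy group has moved to C9.

Comparing the two drawings gives the list of changes. C5-C1 forms and closes the small ring. C9-O3 forms, which places the methoxy group on the carbon that was the outer end of the alkene. C1-O3 breaks. C5-C9 drops to a single bond. The reacting atoms C1, O3, C9 and C5 form a ring of four atoms at the transition state. The whole reaction is `C[O:3]/[CH:1]=N\[C:5](N)=[CH:9]\C>>C[O:3][CH:9](C)[C:5]1(N)N=[CH:1]1`.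

The drawings leave several matters open. Which of the bond changes sets in when along the path? Where on the path does the transition state lie? How high is the barrier for a methoxy shift that is coupled to the closure of a ring?

Two conventions are needed for what comes next. For the energies, barriers are counted from the minimum at the reactant end of the path; unless something else is named they are given in electronic energy, in the gas phase, at B3LYP-D3(BJ)/def2-SVP. For the electronic descriptors, the charges are IAO charges and the bond orders are of Wiberg's kind, in the IAO basis.

The place to begin is close to the reactant end of the stretch, and the quantities of interest there are the distance between C5 and C1, the distance from O3 to C9, and the state of the bond that still holds the methoxy group. The computed path shows that at 3% of the stretch of the path in which the bonds change the electronic energy at B3LYP-D3(BJ)/def2-SVP in the gas phase is 64.6 kcal/mol above the minimum at the reactant end of the path, with C5-C1 at 1.92 Å (bond order 0.18), C9-O3 at 2.50 Å (0.02), C1-O3 at 1.36 Å (1.10).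

The question of sequence concerns the ring closure and the arrival of the oxygen at C9. The calculation finds that along the path C5-C1 changes before C9-O3. The ring closure can also be set against the departure of the oxygen from C1, and here along the path C5-C1 changes before C1-O3.

As to the location of the saddle point, the transition state comes at 46% of the stretch of the path in which the bonds change.

Beyond the saddle point the thing to look at is the methoxy oxygen between its old and its new carbon partner, alongside the ring bond. On the product side, at 74% of the stretch of the path in which the bonds change the electronic energy at B3LYP-D3(BJ)/def2-SVP in the gas phase is 77.7 kcal/mol above the minimum at the reactant end of the path, with C5-C1 at 1.45 Å (bond order 0.93), C9-O3 at 1.84 Å (0.69), C1-O3 at 1.99 Å (0.21).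

What remains is the height of the path. At the level of the geometries the climb comes out as a barrier of 94.3 kcal/mol in electronic energy above the minimum at the reactant end of the path at B3LYP-D3(BJ)/def2-SVP in the gas phase. A single-point evaluation on the same geometries gives a barrier of 92.6 kcal/mol in electronic energy above the minimum at the reactant end of the path at ωB97M-V/def2-TZVP//B3LYP-D3(BJ)/def2-SVP in the gas phase.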